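How does this molecule come apart, and which hydrogen does its oxygen take?

Let us begin with what the two paths share. Both start from `C[C:6]([CH3:10])([CH2:4]C(F)(F)F)[N+:1](C)(C)[O-:7]`. There C6 carries two methyl groups, a methylene group bearing the trifluoromethyl group, and N1. N1 has a formal positive charge, carries two methyl groups of its own, and holds O7, which has a formal negative charge. In both paths C6-N1 breaks, O7 takes a hydrogen from a carbon next to C6, and `CN(C)O` leaves as one of the two products.

The fork lies in which hydrogen O7 takes. The methyl hydrogen path is drawn `C[C:6](CC(F)(F)F)([CH3:10])[N+:1](C)(C)[O-:7]>>C[C:6](CC(F)(F)F)=[CH2:10].C[N:1](C)[OH:7]`. Here H10-O7 forms, H10-C10 breaks, and C10-C6 rises to a double bond, giving `C=C(C)CC(F)(F)F`. The methylene hydrogen path is drawn `C[C:6](C)([CH2:4]C(F)(F)F)[N+:1](C)(C)[O-:7]>>C[C:6](C)=[CH:4]C(F)(F)F.C[N:1](C)[OH:7]`. Here H4-O7 forms, H4-C4 breaks, and C4-C6 rises to a double bond, giving `C[C:6](C)=[CH:4]C(F)(F)F`. Read each drawing slowly: one bond forms and two break. Keep the labels apart as well. H10 and C10 belong to the methyl hydrogen path, H4 and C4 to the methylene hydrogen path, and N1, O7 and C6 appear in both. C4 bears the trifluoromethyl group, and C10 belongs to a methyl group.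

Three questions are open. How far has each bond come at each transition state? How high is each barrier? And in what do the two transition states differ?

Bonds come first, and they need a convention. Bond orders are Wiberg bond orders in the IAO basis and charges are IAO charges, at B3LYP-D3(BJ)/def2-SVP.

Take the hydrogen moving from C10 to O7. The calculation finds that H10-O7 has made 39% of its change in bond order at the transition state of the methyl hydrogen path, and H10-C10 has made 41% of its change in bond order. For the bond to nitrogen, C6-N1 has made 59% of its change in bond order. How do these three stand against each other? At the transition state of the methyl hydrogen path, H10-C10 and H10-O7 are about equally far along. Then C6-N1 is further along than H10-O7 at the transition state of the methyl hydrogen path, and C6-N1 is further along than H10-C10 at the transition state of the methyl hydrogen path.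

Now take the hydrogen moving from C4 to O7, and ask the same things. In the optimised structure, H4-O7 has made 46% of its change in bond order at the transition state of the methylene hydrogen path, and H4-C4 has made 47% of its change in bond order. For the bond to nitrogen, C6-N1 has made 50% of its change in bond order. Set against each other, the three give this answer: at the transition state of the methylene hydrogen path, H4-O7, H4-C4 and C6-N1 are about equally far along.

You have now seen each bond on its own path, and the heights are the next thing to ask for. Here the level is ωB97M-V/def2-TZVP//B3LYP-D3(BJ)/def2-SVP in the gas phase, energies are told in electronic energy and a barrier is measured from the reactant at its lowest located minimum, save where something else is named. Going from the methylene hydrogen path to the methyl hydrogen path raises the barrier in electronic energy above the reactant at its lowest located minimum at ωB97M-V/def2-TZVP//B3LYP-D3(BJ)/def2-SVP in the gas phase by 5.9 kcal/mol, from 19.9 kcal/mol to 25.8 kcal/mol. The methylene hydrogen path is favoured over the methyl hydrogen path, of the paths computed.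

Now lay the two transition states side by side, one question at a time. Where along its path does each saddle point stand? The transition state is central in both paths. How far has the bond that both paths break come? The share of its change in bond order that C6-N1 has made at the transition state of the methylene hydrogen path, 50%, is smaller than that at the transition state of the methyl hydrogen path, 59%.

Next, the charges on the atoms in play. For the moving hydrogen and the carbon it leaves, the calculation places 0.23 e on H10 at the transition state of the methyl hydrogen path and -0.43 e on C10. The matching atoms of the other path show 0.25 e on H4 at the transition state of the methylene hydrogen path and -0.37 e on C4. For the carbon bonded to nitrogen, the charge on C6 at the transition state of the methyl hydrogen path, 0.08 e, is more negative than that at the transition state of the methylene hydrogen path, 0.11 e. For the two remaining atoms of the reacting core, the two paths are about the same in the charge on N1 and the charge on O7, all at the transition state.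

How do the products of the two paths stand against the reactant? The reaction energy in electronic energy between the separate, relaxed molecules of the two sides at ωB97M-V/def2-TZVP//B3LYP-D3(BJ)/def2-SVP in the gas phase on the methylene hydrogen path, 3.0 kcal/mol, and that on the methyl hydrogen path, 2.5 kcal/mol, are about the same.

A last look at the two barriers belongs to the geometry's own method: the barrier in electronic energy above the reactant at its lowest located minimum at B3LYP-D3(BJ)/def2-SVP in the gas phase on the methyl hydrogen path, 15.8 kcal/mol, is higher than that on the methylene hydrogen path, 11.8 kcal/mol.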